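In the reactant `c1cc([C@H:7]2[CH:9]=[CH:5][CH:4]=[CH:3]2)co1`, a furan ring and the hydrogen H7 sit on the same carbon, C7, of a five-membered carbocycle. The product is `c1cc([C:7]2=[CH:9][CH:5]=[CH:4][CH2:3]2)co1`. As drawn, from left to right, this step is a [1,5]-sigmatropic hydrogen shift.

The furan ring is joined to C7 through a ring carbon one atom removed from its oxygen, and this link is the same on both sides of the arrow. C7 is the one saturated carbon of the five-membered ring in the reactant: it bears H7 and the furan ring, and it has single bonds to its two ring neighbours, C9 and C3. The other four atoms of that ring, C9, C5, C4 and C3, each bear one hydrogen and make up a diene. C9-C5 and C4-C3 are its two double bonds, and C5-C4 is the single bond between them. The reacting atoms are all carbon and hydrogen, the furan oxygen lies outside the five-membered ring, and the molecule is neutral.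

H7 passes from C7 to its ring neighbour C3: the H7-C7 bond breaks and the H7-C3 bond forms, while C7 and C3 remain joined by a single bond. In the same step, C7-C9 rises to a double bond, C5-C4 rises to a double bond, and C9-C5 and C4-C3 each drop to a single bond. New in the product are a furan ring attached to a doubly bonded carbon, C7, and a methylene carbon, C3, which bears the former H7 beside its original hydrogen.

Counted from the reactant at its lowest located minimum: electronic energies, gas phase, geometries from B3LYP-D3(BJ)/def2-SVP throughout. The barrier of this step: 22.2 kcal/mol at B3LYP/def2-SVP; 23.0 kcal/mol at B3LYP-D3(BJ)/def2-SVP; the move, +0.8 kcal/mol. Over 502 steps of the class, computed alike, that change has a median of -1.2 kcal/mol; its middle eight tenths run from -2.9 kcal/mol to +0.6 kcal/mol: this step lies over the upper end of that span. The barrier at B3LYP/def2-SVP with the class's median added came within 1.8 kcal/mol of the barrier at B3LYP-D3(BJ)/def2-SVP in eight of ten or more of these steps: allow for as much on a next step of the class. For this step the sum is 21.0 kcal/mol and the barrier at B3LYP-D3(BJ)/def2-SVP 23.0 kcal/mol: 2.0 kcal/mol apart, outside the allowance.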